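Which bonds have to be made and broken in `c1cc([Se:5]c2ccncc2)ccn1.C[C:3](=[O:8])[O:9][OH:2]>>c1cc([Se:5](c2ccncc2)=[O:2])ccn1.C[C:3]([OH:8])=[O:9]`, and what stands at the reacting atoms on each side?

The step drawn here, read from left to right, is an oxidation of a selenide to the selenoxide by a peracid.

Se5-O2 and H2-O8 form, while O2-H2 and O2-O9 break. O2 passes from O9 to Se5, and H2 passes from O2 to O8. Two neutral molecules stand on the left. In the selenide, Se5 has two neighbours, one carbon from each of two pyridine rings. Each ring has six atoms, one of them nitrogen, and the carbon bonded to Se5 stands opposite that nitrogen. The peracid is peracetic acid. Its C3 carries a methyl group, O8 by a double bond and O9 by a single bond; O9 is linked onward to O2, and O2 carries H2. Two neutral molecules stand on the right as well, the selenoxide and acetic acid. In the selenoxide, Se5 has three neighbours: the two ring carbons and O2. The link to O2 is drawn as a double bond, and O2 is a terminal oxygen with Se5 as its one partner. In acetic acid, C3 carries the methyl group, O9 and O8. O9-C3 rises to a double bond, which makes O9 the carbonyl oxygen with C3 as its one partner. C3-O8 drops to a single bond, and O8, bearing H2, is the hydroxyl oxygen.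

The comparison is of electronic energies in the gas phase; reaction energies are differences between the separate, relaxed molecules of the two sides; only the level of the energy changes: the geometries are those of B3LYP-D3(BJ)/def2-SVP. The reaction energy of this step is -22.9 kcal/mol at B3LYP-D3(BJ)/def2-SVP, -28.6 kcal/mol at B3LYP-D3(BJ)/def2-TZVP; that is a shift of -5.7 kcal/mol. Among the 36 steps counted for this class, the shift has a median of -7.0 kcal/mol, eight of ten from -7.6 kcal/mol to -5.9 kcal/mol; this step, one of those counted, lies over that span. With a further step of this class in hand, take 7.0 kcal/mol off its reaction energy at B3LYP-D3(BJ)/def2-SVP to estimate the one at B3LYP-D3(BJ)/def2-TZVP, give or take 1.1 kcal/mol, as far as that span reaches from the median; that margin is on the change of level alone. Worked on this step, -22.9 kcal/mol less 7.0 kcal/mol makes -29.9 kcal/mol; the value computed at B3LYP-D3(BJ)/def2-TZVP is -28.6 kcal/mol; the difference, 1.3 kcal/mol, is outside the margin.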